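`F[C:6]([CH:8]=[CH2:4])=[CH2:3].c1coc([CH:5]=[S:7])n1`

Both reactions start from the same diene, `[CH2:4]=[CH:8][C:6](=[CH2:3])F`, whose terminal carbons are C3 and C4 and whose fluorine sits on C6, between C3 and C8. Both bring to it a carbon-sulfur double bond, C5-S7. For the oxazol-2-yl member the whole reaction is drawn as `F[C:6]([CH:8]=[CH2:4])=[CH2:3].c1coc([CH:5]=[S:7])n1>>F[C:6]1=[CH:8][CH2:4][C@H:5](c2ncco2)[S:7][CH2:3]1`. Two bonds form, C4-C5 and C3-S7, and they close a six-membered ring that holds one sulfur atom. As drawn, C5-S7 drops to a single bond, C4-C8 and C6-C3 drop to single bonds, and C8-C6 rises to a double bond, with the fluorine on one of its carbons.

One thing differs, the group on C5. In `CC[CH:5]=[S:7]` it is ethyl, a two-carbon chain. In `[S:7]=[CH:5]c1ncco1` it is oxazol-2-yl, a five-membered ring holding oxygen and nitrogen, joined to C5 through the ring carbon between those two atoms. The change therefore sits directly on an atom that takes up a new bond, and one bond away from S7, the atom that takes up the other. Nothing on the diene is touched. How high is the barrier with each group? What happens to the charge at C5, and at S7? How far does the change reach into the diene?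

In what follows, energies are given in electronic energy at ωB97M-V/def2-TZVP//B3LYP-D3(BJ)/def2-SVP in the gas phase and a barrier is counted from the separated molecules, unless something else is named. In the calculation, from the ethyl member to the oxazol-2-yl member the barrier in electronic energy above the separated molecules at ωB97M-V/def2-TZVP//B3LYP-D3(BJ)/def2-SVP in the gas phase goes down by 3.1 kcal/mol, from 12.0 kcal/mol to 8.9 kcal/mol.

For the transition states, by bond order is meant the Wiberg bond order in the IAO basis, by charge the IAO charge, at B3LYP-D3(BJ)/def2-SVP. The group stands on C5, where C4-C5 forms, and the question to ask there is what charge the atom carries. In the computed structures, the charge on C5 at the transition state of the ethyl member, -0.20 e, is more positive than that at the transition state of the oxazol-2-yl member, -0.26 e. The next atom to ask about is S7, where C3-S7 forms. At this atom, the charge on S7 at the transition state of the oxazol-2-yl member, -0.02 e, is more positive than that at the transition state of the ethyl member, -0.08 e. What of the progress of the two forming bonds, and of the diene's end atoms C3 and C4? For these, the two members are about the same in the mean share of their change in bond order that the two forming bonds have made, the charge on C4, the charge on C3 and the synchronicity, all at the transition state. As for the position along the path, the transition state is early in both members.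

Where does the step end? At the products, the reaction energy in electronic energy between the separate, relaxed molecules of the two sides at ωB97M-V/def2-TZVP//B3LYP-D3(BJ)/def2-SVP in the gas phase for the ethyl member, -43.0 kcal/mol, and that for the oxazol-2-yl member, -42.7 kcal/mol, are about the same. A second pair of barriers stands beside the first: the barrier in electronic energy above the separated molecules at B3LYP-D3(BJ)/def2-SVP in the gas phase for the ethyl member, 5.6 kcal/mol, is higher than that for the oxazol-2-yl member, 4.1 kcal/mol.

Which charge at the transition state goes with the barrier in this pair?

In this pair the lower barrier in electronic energy above the separated molecules at ωB97M-V/def2-TZVP//B3LYP-D3(BJ)/def2-SVP in the gas phase goes with the less negative charge on S7 at the transition state.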